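How high is the barrier when the substrate's oxygen attacks the fluorobenzyl bromide, and how long are the changing bonds at the transition state?

Let us begin with what the forecaster could see, and what not. It had the structures, the bonds that change, the level, the medium and the question; it had no number of the calculation. Here is the reaction as drawn: `S=c1[c:3]([O-:5])c(CC)n(CC)cc1.c1c(ccc(c1)[CH2:7][Br:4])F>>c1(ccc([CH2:7][O:5][c:3]2c(ccn(c2CC)CC)=S)cc1)F.[Br-:4]`. The drawing shows a halide displacement at carbon by an aryloxide. O5 carries the negative charge and sits on C3 of the ring, and C7 is the methylene carbon that bears Br4. O5-C7 forms and C7-Br4 breaks.

The forecaster pictured O5 attacking the back side of C7. It expected the two bound partners to surrender part of their binding at the transition state. The forecaster reasoned, mistakenly, that the charge of O5 was shared with the thione sulfur (the thione is cross-conjugated, and resonance spreads that charge onto the ethyl-bearing ring carbon instead), and it thought the ring nitrogen donated into that system. This supposed sharing should raise the barrier above that of simple alkoxides. The benzylic carbon should partly offset this, because the ring should stabilize the transition state. The forecaster judged the para fluorine and the neighbouring ethyl group to matter little. It concluded that these effects would fix the barrier at one figure. The forecaster argued that bromide was a good leaving group, and it reasoned that benzylic transition states tended to be loose. The carbon-bromine bond should therefore be clearly stretched at the saddle point, and the forming carbon-oxygen bond should be long compared with the product.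

Now to the calculation. Behind both geometries and energies stands OrbMol v2, which is a neural network potential. For the energies, numbers mean gas-phase electronic energy, counted from the partners' complex, if nothing else is said. How high is the step, then? The step has a barrier of 13.4 kcal/mol. The blind guess of 13.0 kcal/mol for the barrier lay 0.4 kcal/mol too low. The barrier comes from a single starting conformer.

Next comes the geometry of the saddle point. Bond orders (Wiberg) and charges stem from GFN2-xTB. The three reacting atoms stand with O5-C7-Br4 at 165° at the transition state. The bonding there shows an O5-C7 bond order of 0.28 at the saddle point, a C7-Br4 bond order of 0.49 and a C3-O5 bond order of 1.34. The substrate has given up charge at the saddle point, and the fluorobenzyl bromide has taken up charge at the transition state.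

Now take the distances one bond at a time. For the bond to bromine, the calculation yields C7-Br4 of length 1.99 Å at the reactant end of the path and C7-Br4 at 2.47 Å at the saddle point. The forecast of 2.38 Å for C7-Br4 ended up 0.09 Å too short. For the bond to oxygen, compare O5-C7 at 1.44 Å at the product end of the path with O5-C7 measuring 2.06 Å at the saddle. The forecast of 2.00 Å for O5-C7 turned out 0.06 Å too short. The potential imitates ωB97M-V/def2-TZVPD.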